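Notes to self on a double shift. The forecaster had the structures, the bonds that change, the level, the medium and the question. It had no number from the calculation. The step as drawn is `N#[C:2][C@@H:3](O)[C@@H:8](N)[C:6]#N>>N#[C:2][C@@H:8](N)[C@@H:3](O)[C:6]#N`.

Reading the drawing: C3 carries the hydroxyl group and the cyano carbon C2. C8 carries the amino group and the cyano carbon C6. C3 and C8 are joined to each other on both sides of the arrow, so the skeleton keeps that carbon-carbon bond. The cyano carbons trade places: C2 ends up on C8 and C6 ends up on C3. So C3-C2 and C8-C6 break, while C3-C6 and C8-C2 form. Two bonds break and two form, and four atoms take part: C2, C3, C6 and C8.

The forecaster pictured a double shift across the bond joining C3 and C8, all in one concerted motion. The two cyano carbons would bridge the two skeletal carbons at the transition state. The forecaster judged a cyano group a reasonably good migrating group. Its pi system should hold partial bonding to both centres during the transfer. The hydroxyl and amino groups should help a little by donating electron density into the skeleton. The forecaster judged such a double shift very costly because two strong carbon-carbon sigma bonds would be partly broken at once. It expected a barrier above typical pericyclic values.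

For the geometry, it expected both distances to C6 to be stretched at the transition state. It guessed that the forming bond C3-C6 would be a little shorter than the breaking bond C8-C6. It reasoned that the amino group on C8 would stabilise developing positive character slightly better than the hydroxyl on C3. The two ends of the step differ only in which carbon carries which group, so the forecaster expected a nearly thermoneutral reaction. Each bridging carbon should then sit roughly midway between C3 and C8. It concluded that the transition state would be central.

Now the energies. The level is ωB97M-V/def2-TZVP//B3LYP-D3(BJ)/def2-SVP in the gas phase and the energies are given in electronic energy, unless something else is named; a barrier is counted from the minimum at the reactant end of the path. Across the whole step the calculation has a 0.0 kcal/mol reaction energy in electronic energy between the minima at the two ends of the path at ωB97M-V/def2-TZVP//B3LYP-D3(BJ)/def2-SVP in the gas phase. The transition state carries a single imaginary frequency of 734i cm-1. The climb is a barrier in electronic energy above the minimum at the reactant end of the path at ωB97M-V/def2-TZVP//B3LYP-D3(BJ)/def2-SVP in the gas phase that comes to 94.0 kcal/mol. The blind forecast of 52.0 kcal/mol for the barrier in electronic energy above the minimum at the reactant end of the path at ωB97M-V/def2-TZVP//B3LYP-D3(BJ)/def2-SVP in the gas phase was 42.0 kcal/mol too low.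

On to the geometry, starting with the new bond to C3. The product has C3-C6 at 1.48 Å at the product end of the path. The optimised transition state has C3-C6 at 2.17 Å at the transition state. The forecast of 2.00 Å for C3-C6 was 0.17 Å too short.

Then the bond that C6 gives up on C8. The reactant has C8-C6 at 1.48 Å at the reactant end of the path. The optimised saddle structure gives C8-C6 at 2.36 Å at the transition state. The forecast of 2.06 Å for C8-C6 was 0.30 Å too short.

The remaining pair stands at C3-C2 at 2.17 Å and C8-C2 at 2.36 Å.

Lengths alone leave open how far each bond has come, so bond orders and charges come next. Bond orders are Wiberg bond orders in the IAO basis and charges are IAO charges, at B3LYP-D3(BJ)/def2-SVP. Around C3 the calculation has C3-C6 with a bond order of 0.30 at the transition state and C3-C2 with a bond order of 0.30. Around C8 stand C8-C2 with a bond order of 0.13 and C8-C6 with a bond order of 0.13.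

Charges, atom by atom, each with its reactant value. C2 carries 0.11 e on C2 at the reactant end of the path and then -0.24 e on C2 at the transition state. For C6 the pair is 0.10 e on C6 at the reactant end of the path and -0.24 e on C6 at the transition state. The skeletal carbons have 0.09 e on C3 at the reactant end of the path and 0.21 e on C3 at the transition state, then -0.01 e on C8 at the reactant end of the path and 0.16 e on C8 at the transition state.

Now the progress of each bond, pair by pair. C3-C6 stands at 29% of its change in bond order, and C3-C2 stands at 71% of its change in bond order. C8-C2 stands at 13% of its change in bond order, and C8-C6 stands at 87% of its change in bond order. The step as a whole shows a synchronicity of 0.61 at the transition state, and the path has a single stage. On average the four forming and breaking bonds stand at 50% of their change in bond order at the transition state. The blind forecast that the transition state would be central holds: the transition state is central.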